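`CC[CH:6]=[N+:3]=[N-:2].CO[C:1]#[CH:4]>>CC[C@@H:6]1[N:3]=[N:2][CH:4]=[C:1]1OC`

`CC[CH:6]=[N+:3]=[N-:2].C[C:1]#[CH:4]>>CC[C@@H:6]1[N:3]=[N:2][CH:4]=[C:1]1C`

As drawn, from left to right, either reaction is a 1,3-dipolar cycloaddition of a diazo compound to an alkyne.

The single change between the two structures is the group on C1 of the alkyne: the methoxy member carries a methoxy group there, bonded through its oxygen, and the methyl member carries a methyl group. This group sits directly on an atom that gains a bond. The other alkyne carbon, C4, is the terminal one and bears hydrogen. The diazo compound is the same in both members: C6 carries an ethyl group and is bonded to N3, which is bonded to the terminal N2; N3 bears a formal positive charge and N2 a formal negative one. Two bonds form, C6-C1 and N2-C4. C6-N3 drops to a single bond and C1-C4 drops to a double bond. Each product is a five-membered ring of C6, N3, N2, C4 and C1, with double bonds N3-N2 and C1-C4, and C6 is a stereocentre bearing the ethyl group.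

Both levels use one set of geometries, optimised at B3LYP-D3(BJ)/def2-SVP; two barriers that lie 1.0 kcal/mol or less apart count as too close to call; every barrier below is an electronic energy in the gas phase; for either member a barrier is the height above the separated molecules. At B3LYP-D3(BJ)/def2-SVP one finds a barrier of 8.9 kcal/mol for the methoxy member and of 13.4 kcal/mol for the methyl member: the two lie 4.5 kcal/mol apart, and the methoxy member has the lower barrier. At ωB97M-V/def2-TZVP the calculation gives 11.9 kcal/mol for the methoxy member and 16.6 kcal/mol for the methyl member, a gap of 4.7 kcal/mol with the methoxy member as the lower. The change from B3LYP-D3(BJ)/def2-SVP to ωB97M-V/def2-TZVP moves the methoxy member's barrier by +3.0 kcal/mol and the methyl member's by +3.2 kcal/mol; with its sign, as the methyl member's barrier less the methoxy member's, the gap reads +4.5 kcal/mol and then +4.7 kcal/mol: a move of 0.2 kcal/mol. Among 560 counted pairs that 484 reactions of the class form, the median size of a barrier's move is 3.5 kcal/mol, that of a gap's move 0.4 kcal/mol; 1.0 kcal/mol or less is the move of eight gaps in ten; taken over the 403 pairs whose gap is called at B3LYP-D3(BJ)/def2-SVP: the same order at ωB97M-V/def2-TZVP in 370, the other order in 6, too close to call in 27; the class's count takes in this pair too. For a further pair of this class, carry the gap over from B3LYP-D3(BJ)/def2-SVP to ωB97M-V/def2-TZVP unchanged and allow 1.0 kcal/mol, which covers eight cases of ten; the barriers themselves move at least twice as far: 3.5 kcal/mol in the median against 0.4 kcal/mol; the 1.0 kcal/mol comes from the spread of the gaps' moves and says nothing of the error of either level. The gap of this pair moves by 0.2 kcal/mol, which lies within the 1.0 kcal/mol that covers eight cases of ten; the methoxy member has the lower barrier at B3LYP-D3(BJ)/def2-SVP and at ωB97M-V/def2-TZVP alike: the order holds.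

How often such an estimate holds was counted on some computed cases of the class; for further cases it may hold less often.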